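`C=[CH:8][C:2](=[O:6])[CH:7]=[C:4](N)N`

A: Both reactions share one skeleton and one step. C2 bears O6 and is joined to C7, C7 is double-bonded to C4, and C4 carries two amino groups. On the far side, C8 carries a methylene end. In each reaction C4-C8 forms and C2-C8 breaks, while C2-C7 rises to a double bond and C4-C7 drops to a single bond. With the labels of the hydrogen member, the step reads `C=[CH:8][C:2](=[O:6])[CH:7]=[C:4](N)N>>C=[CH:8][C:4](N)(N)[CH:7]=[C:2]=[O:6]`.

B: And the one change?

A: The hydrogen member, `C=[CH:8][C:2](=[O:6])[CH:7]=[C:4](N)N`, has a hydrogen on C8. The hydroxy member, `C=[C:8](O)[C:2](=[O:6])[CH:7]=[C:4](N)N`, has a hydroxy group in that position. C8 gains one bond and loses another, which puts the change directly on a reacting atom.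

B: Then two things are open. What does the group on C8 do to the barrier, and what does it do to the two bonds at C8?

A: Take the barrier. For the energies, unless something else is named, an energy here is an electronic energy at ωB97M-V/def2-TZVP on geometries from B3LYP-D3(BJ)/def2-SVP in the gas phase, and a barrier is counted from the minimum at the reactant end of the path. For this pair, going from the hydrogen member to the hydroxy member raises the barrier in electronic energy above the minimum at the reactant end of the path at ωB97M-V/def2-TZVP//B3LYP-D3(BJ)/def2-SVP in the gas phase by 4.1 kcal/mol, from 64.0 kcal/mol to 68.1 kcal/mol.

B: Now the transition states. The bond that forms at C8 is C4-C8. How long is it in each member?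

A: C4-C8 at the transition state of the hydrogen member, 2.02 Å, and C8-C4 at the transition state of the hydroxy member, 2.02 Å, are about the same.

B: And the bond that breaks, C2-C8?

A: C2-C8 at the transition state of the hydroxy member, 2.01 Å, is longer than that bond at the transition state of the hydrogen member, 1.94 Å. Within each member, C4-C8 at the transition state of the hydrogen member, 2.02 Å, is longer than C2-C8, 1.94 Å, and C8-C4 at the transition state of the hydroxy member, 2.02 Å, and C2-C8, 2.01 Å, are about the same.

B: What charge sits on the three carbons that exchange bonds?

A: Here the charges are IAO charges and the bond orders are of Wiberg's kind, in the IAO basis, at B3LYP-D3(BJ)/def2-SVP. The charge on C8 at the transition state of the hydrogen member, -0.27 e, is more negative than that at the transition state of the hydroxy member, 0.05 e. The charge on C2 at the transition state of the hydrogen member, 0.37 e, and that at the transition state of the hydroxy member, 0.35 e, are about the same, and the charge on C4 at the transition state of the hydrogen member, 0.33 e, and that at the transition state of the hydroxy member, 0.31 e, are about the same.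

B: Where does each saddle point lie along its path?

A: On that, the transition state is central in both members.

B: And where does the step end?

A: The products are `C=CC(N)(N)C=C=O` and `C=C(O)C(N)(N)C=C=O`. For these two, the reaction energy in electronic energy between the minima at the two ends of the path at ωB97M-V/def2-TZVP//B3LYP-D3(BJ)/def2-SVP in the gas phase for the hydroxy member, 25.6 kcal/mol, is higher than that for the hydrogen member, 20.3 kcal/mol.

B: Does the C2-C8 distance at the transition state go along with the barrier?

A: In this pair the lower barrier in electronic energy above the minimum at the reactant end of the path at ωB97M-V/def2-TZVP//B3LYP-D3(BJ)/def2-SVP in the gas phase goes with the shorter C2-C8 distance at the transition state.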